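In the reactant, `C[B:7](C)[CH2:5][C:1](C(F)(F)F)=[O:3]`, boron B7 carries two methyl groups and is joined by its third bond to the methylene carbon C5. Besides boron, C5 carries two hydrogens and is bonded to the carbonyl carbon C1. C1 carries the trifluoromethyl group and is double-bonded to the oxygen O3, which bears nothing else. The whole step as drawn is `C[B:7](C)[CH2:5][C:1](C(F)(F)F)=[O:3]>>C[B:7](C)[O:3][C:1](C(F)(F)F)=[CH2:5]`. As drawn, from left to right, this step is a 1,3-shift of boron from carbon to oxygen in an alpha-boryl ketone.

The atoms that take part form an open chain of four, running B7, C5, C1, O3, with boron at one end and oxygen at the other. Neither molecule contains a ring, and neither carries a formal charge. In the reactant, B7 and O3 are unbonded.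

Four bonds change between the two drawings. The B7-C5 bond breaks and the B7-O3 bond forms, so boron exchanges a carbon partner for an oxygen partner and keeps both of its methyl groups. The C1-O3 bond drops to a single bond, and the C5-C1 bond rises to a double bond. The two hydrogens on C5 and the trifluoromethyl group on C1 stay where they are drawn, as do the methyl groups on B7. What is new in the product, `[CH2:5]=[C:1]([O:3][B:7](C)C)C(F)(F)F`, is a terminal methylene end at C5 and an oxygen O3 that bridges C1 and B7.

The geometries come from B3LYP-D3(BJ)/def2-SVP; the barriers, electronic energies in the gas phase, count from the reactant at its lowest located minimum. 16.2 kcal/mol at B3LYP/def2-SVP, 16.6 kcal/mol at B3LYP-D3(BJ)/def2-SVP: this step's barrier moves by +0.4 kcal/mol between the two. For that change the class's median is +0.9 kcal/mol over 41 steps computed alike; eight of ten lie between +0.1 kcal/mol and +1.4 kcal/mol; this step lies inside that span. A next step of this class computed alike: its barrier at B3LYP/def2-SVP plus the class's median, give or take 0.8 kcal/mol, is what to expect at B3LYP-D3(BJ)/def2-SVP: it held in eight of ten or more of these steps. On this step itself 16.2 kcal/mol with the median added gives 17.1 kcal/mol, 0.5 kcal/mol from the 16.6 kcal/mol at B3LYP-D3(BJ)/def2-SVP: within that allowance; with nothing added the two barriers lie 0.4 kcal/mol apart; this step is itself among the 41 steps counted.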